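Take the bonds that have to be made and broken in this reaction: `Clc1ccc([C:6]#[N+:7][S-:5])cc1.CC(=O)O[CH:1]=[CH2:4]>>CC(=O)O[C@@H:1]1[S:5][N:7]=[C:6](c2ccc(Cl)cc2)[CH2:4]1`. As drawn, from left to right, this step is a 1,3-dipolar cycloaddition of a nitrile sulfide to an alkene.

Which bonds are made? Two bonds form, C6-C4 and S5-C1. C6-C4 joins the nitrile carbon to one carbon of the alkene, and S5-C1 joins the sulfur to the other. Which bonds are broken? Compare the two sides and you find that none breaks outright. Two bonds change order instead: C6-N7, drawn as a triple bond on the left, is drawn as a double bond on the right, and C4-C1 drops to a single bond.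

Now, what are the two molecules? The left-hand one is a nitrile sulfide. Its reacting chain runs through C6, N7 and S5, with C6 and S5 as the two ends. C6 carries a para-chlorophenyl group, N7 carries the formal positive charge, and S5 carries the formal negative charge. The right-hand one is vinyl acetate, and its double bond is the link between C1 and C4. C1 carries one hydrogen and the oxygen of the acetoxy group, while C4 is a methylene end with two hydrogens.

And what is new in the product? You have a five-membered ring made of S5, N7, C6, C4 and C1, and the formal charges are gone. C6 now bears its aryl group and C4, and C4 is the ring's methylene. C1 now bears sulfur, the acetoxy oxygen, one hydrogen and C4, and it is a stereocentre, drawn in one configuration.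

Gas phase, electronic energies, barriers from the separated molecules; the geometries come from B3LYP-D3(BJ)/def2-SVP. The barrier of this step: 3.5 kcal/mol at B3LYP-D3(BJ)/def2-SVP; 8.2 kcal/mol at ωB97M-V/def2-TZVP; the move, +4.7 kcal/mol. Among the 462 steps of its class computed alike the median move is +5.1 kcal/mol; between +4.1 kcal/mol and +6.2 kcal/mol lie eight of ten: this step lies inside that span. A next step of this class computed alike: its barrier at B3LYP-D3(BJ)/def2-SVP plus the class's median, give or take 1.1 kcal/mol, is what to expect at ωB97M-V/def2-TZVP: it held in eight of ten or more of these steps. This step's own sum, 8.6 kcal/mol, misses its barrier at ωB97M-V/def2-TZVP by 0.4 kcal/mol: within the allowance; taken as it is, the barrier at B3LYP-D3(BJ)/def2-SVP misses that at ωB97M-V/def2-TZVP by 4.7 kcal/mol; this step is one of the 462 steps counted.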